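Start at the reactant end of the path, where no bond has started to change. The step as drawn is `c1cncc([C:8]2=[CH:1][C@@H:3]([SiH3:7])[CH:4]=[CH:6]2)c1>>c1cncc([C:8]2=[CH:6][C@H:4]([SiH3:7])[CH:3]=[CH:1]2)c1`. The step drawn here, read from left to right, is a [1,5]-sigmatropic shift of a silyl group around a cyclopentadiene ring.

Take a pencil and go round the reactant. It has a ring of five carbon atoms, in the order C8, C1, C3, C4, C6 and back to C8. Two of the ring bonds are drawn double, C8-C1 and C4-C6. C3 is the one saturated ring carbon, and it carries a hydrogen and the silyl group, whose silicon is Si7 with its three hydrogens. C1, C4 and C6 each carry one hydrogen. C8 carries no hydrogen. Its substituent is a pyridine ring, joined through a ring carbon that has one carbon between it and the nitrogen. That puts the pyridine on a reacting atom, with C1 and C6 as its neighbours in the five-membered ring, and two ring bonds away from C3 by way of C1.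

Now the changes, read from left to right. C3 and C4 are neighbours in the ring, and the silicon goes from one to the other. Si7-C3 breaks and Si7-C4 forms in the same step. That is the whole traffic at silicon: one bond lost, one bond made, and the three hydrogens stay where they are. The ring bonds answer to it. C3-C1 rises to a double bond, and so does C6-C8. C8-C1 drops to a single bond, and so does C4-C6.

The product is then easy to read. C4 is the saturated ring carbon, carrying its hydrogen and the silyl group, and C3 is a ring alkene carbon that keeps its hydrogen. The pyridine ring stays on C8, which is now double-bonded to C6. Go round the ring from C4 through C6 to C8, and the pattern is the one that ran from C3 through C1 to C8 in the reactant. C1 and C6 have swapped roles, as have C3 and C4, and the two drawn structures are mirror images.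

Energies are electronic, at B3LYP-D3(BJ)/def2-SVP in the gas phase, counted from the minimum at the reactant end of the path; how far a bond has come means the share made of its change in Wiberg bond order between the path's two ends. This step's barrier is 14.1 kcal/mol and its reaction energy -0.1 kcal/mol. The saddle point in numbers: Si7-C4 2.16 Å (bond order 0.42) and Si7-C3 2.16 Å (bond order 0.42).

The 152 steps of its class, computed alike, have a median of 51% for how far the two forming and breaking bonds have come at the saddle point, and eight of ten lie between 49% and 54%; here it is 50% on the mean: this step lies at the lower edge of that span, within a point of its end. Cut in two at their median reaction energy, +1.4 kcal/mol, these steps part so: the half with the lower reaction energies has its saddle points at a median of 50%, the other half at 52%: in this class the bonds have come less far at the saddle points of the steps with the lower reaction energies; this step is of the half with the lower reaction energies. Beside two other classes computed alike, from the most downhill on, each with its median reaction energy and the median of how far the bonds have come at its saddle points: 67 steps of the kind a diimide reduction of an alkyne: -89.5 kcal/mol, 15%; 43 steps of the kind a retro-Diels-Alder loss of an alkene from a bicyclooctadiene to an arene: -10.3 kcal/mol, 50%; this step's own class, 152 steps: +1.4 kcal/mol, 51%. In this step's class the bonds have come within 3 points of the class's median in eight of ten or more of the steps: so much to allow for on a next step of the class; less far the lower that next step's reaction energy.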